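What the forecaster had in hand was the drawn structures, the list of bonds that change, the level of theory and the medium. What it lacked was every number of the calculation: no energy, no distance, no bond order.

The structures themselves are quickly read. Partner A is `CO[c:2]1[cH:8][cH:3]o[cH:7]1`, which bears C2, C3, C7 and C8, and partner B is `CC[CH:1]=[O:6]`, which bears C1 and O6. The first is a furan ring with a methoxy group on C2, and C2 is the direct neighbour of C7. The second is an aldehyde with an ethyl group on the carbonyl carbon C1. In the product `CC[C@@H:1]1[O:6][C@H:3]2[CH:8]=[C:2](OC)[C@@H:7]1O2` the two ring ends next to the furan oxygen have each picked up one atom of the carbonyl group. C7-C1 forms and C3-O6 forms, so the old ring oxygen is left as a bridge over a new ring that contains O6. In the drawing C7-C2 drops to a single bond, C8-C3 drops to a single bond, C2-C8 rises to a double bond, and C1-O6 drops to a single bond. The reacting atoms close a ring of six atoms at the saddle point, and the arrangement is exo.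

From this the forecaster reasoned that the methoxy oxygen would push electron density toward the ring end beside it, so that C7 should be the most nucleophilic site of the furan. It reasoned that the carbonyl carbon would be the electrophilic end of the aldehyde. The carbon-carbon contact was therefore expected to be the tighter one at the saddle point, and the carbon-oxygen contact was expected to stay the longer of the two. On the cost, the forecaster argued that the furan would have to give up the stabilisation of its ring, and that the aldehyde should get no help from any group pulling electrons away from the carbonyl. The forecaster thought the methoxy group would take something off the barrier again. Because the reaction should not release much energy, the forecaster judged that the saddle point would not come early, and with one tight and one slack contact it guessed a central one.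

Now the optimised saddle point, starting with the carbon-carbon contact. It has a C7-C1 distance of 1.85 Å at the transition state, and the forecast of 2.05 Å for C7-C1 came out 0.20 Å too long. The second contact comes out as a C3-O6 distance of 2.08 Å. For this distance, the forecast of 2.35 Å for C3-O6 came out 0.27 Å too long. For scale, the finished product has a C7-C1 distance of 1.57 Å at the product end of the path and a C3-O6 distance of 1.44 Å.

Distances say only part of how far a bond has come, and bond orders say the rest. A word on definitions: charges are IAO charges and bond orders are Wiberg bond orders in the IAO basis, at B3LYP-D3(BJ)/def2-SVP. By that count C7-C1 stands at 64% of its change in bond order at the transition state, while C3-O6 stands at 37% of its change in bond order. The average is what locates the saddle point between the two ends of the path: on average the two forming bonds stand at 50% of their change in bond order. The blind forecast that the transition state would be central holds: the saddle point is central.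

Electrons also move between the two molecules on the way up, and partner A has given up 0.31 e of charge at the transition state.

That leaves the question of how high the climb is. The convention comes before the number: energies are given in electronic energy at ωB97M-V/def2-TZVP//B3LYP-D3(BJ)/def2-SVP in the gas phase, unless something else is named, and a barrier is counted from the separated molecules. Bending the two molecules into the shapes they have at the saddle point has its price, and the electronic distortion energy of partner A at B3LYP-D3(BJ)/def2-SVP in the gas phase, 27.2 kcal/mol, is larger than that of partner B, 22.2 kcal/mol. Set against this cost is an electronic interaction energy of -28.8 kcal/mol between the two distorted partners at the transition state at B3LYP-D3(BJ)/def2-SVP in the gas phase. For the whole reaction the computed balance is a reaction energy in electronic energy between the separate, relaxed molecules of the two sides at ωB97M-V/def2-TZVP//B3LYP-D3(BJ)/def2-SVP in the gas phase that comes to -3.7 kcal/mol. The climb itself comes out as a barrier of 21.7 kcal/mol in electronic energy above the separated molecules at ωB97M-V/def2-TZVP//B3LYP-D3(BJ)/def2-SVP in the gas phase. The blind forecast of 26.0 kcal/mol for the barrier in electronic energy above the separated molecules at ωB97M-V/def2-TZVP//B3LYP-D3(BJ)/def2-SVP in the gas phase came out 4.3 kcal/mol too high.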